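`Cl/[CH:1]=[CH:5]\[CH:6]=[CH2:3].COC(=O)[C:9](CO)=[CH2:4]`

Two new bonds have to be made: C3-C9 forms and C1-C4 forms. The atoms come from two molecules, the diene `Cl/[CH:1]=[CH:5]\[CH:6]=[CH2:3]` and the alkene `COC(=O)[C:9](CO)=[CH2:4]`. Nothing is marked as breaking; the other bonds that take part only change their order.

What happens to those other bonds? As drawn, C3-C6 drops to a single bond, C5-C1 drops to a single bond, and C9-C4 drops to a single bond. Between them, C6-C5 rises to a double bond. The product is `COC(=O)[C@@:9]1(CO)[CH2:3][CH:6]=[CH:5][C@H:1](Cl)[CH2:4]1`, a carbocycle in which C1 keeps its chlorine and C9 carries both the ester group and the hydroxymethyl group.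

What does the saddle point look like? The reacting atoms C1, C5, C6, C3, C9 and C4 form a ring of six atoms there, with the diene s-cis and the approach endo. It was located at B3LYP-D3(BJ)/def2-SVP in the gas phase, as were the minima on both sides. Every other level named below is a single point on those structures.

How is an energy to be read in what comes next? The convention is this: the level is B3LYP-D3(BJ)/def2-SVP in the gas phase and the energies are given in electronic energy, unless something else is named; a barrier is counted from the separated molecules.

What does leaving the geometry's own level do to the barrier? The two levels that share one functional name are taken at the start. Set against B3LYP-D3(BJ)/def2-SVP, M06-2X/6-31G(d)//B3LYP-D3(BJ)/def2-SVP raises the barrier, counted from the separated molecules, by 4.2 kcal/mol, both in electronic energy in the gas phase. With the other basis set, set against B3LYP-D3(BJ)/def2-SVP, M06-2X/def2-TZVP//B3LYP-D3(BJ)/def2-SVP raises the barrier, counted from the separated molecules, by 8.8 kcal/mol, both in electronic energy in the gas phase.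

And the level that carries a dispersion term of the same kind as the geometry's own? Set against B3LYP-D3(BJ)/def2-SVP, PBE0-D3(BJ)/def2-TZVP//B3LYP-D3(BJ)/def2-SVP raises the barrier, counted from the separated molecules, by 4.5 kcal/mol, both in electronic energy in the gas phase.

Two range-separated levels remain. Set against B3LYP-D3(BJ)/def2-SVP, ωB97M-V/def2-TZVP//B3LYP-D3(BJ)/def2-SVP raises the barrier, counted from the separated molecules, by 9.3 kcal/mol, both in electronic energy in the gas phase. For its neighbour, set against B3LYP-D3(BJ)/def2-SVP, ωB97X-D/def2-TZVP//B3LYP-D3(BJ)/def2-SVP raises the barrier, counted from the separated molecules, by 11.2 kcal/mol, both in electronic energy in the gas phase.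

How high, then, is the barrier itself at each of these levels? In the calculation, the barrier in electronic energy above the separated molecules in the gas phase, always with the saddle point and the minima on both sides as optimised at B3LYP-D3(BJ)/def2-SVP, comes to 14.5 kcal/mol at B3LYP-D3(BJ)/def2-SVP, 18.8 kcal/mol at M06-2X/6-31G(d), 23.3 kcal/mol at M06-2X/def2-TZVP, 19.0 kcal/mol at PBE0-D3(BJ)/def2-TZVP, 23.9 kcal/mol at ωB97M-V/def2-TZVP and 25.7 kcal/mol at ωB97X-D/def2-TZVP.

How does the product stand against the two separate reactants? The geometry's own level yields a -45.5 kcal/mol reaction energy in electronic energy between the separate, relaxed molecules of the two sides at B3LYP-D3(BJ)/def2-SVP in the gas phase. The single points return a -51.2 kcal/mol reaction energy in electronic energy between the separate, relaxed molecules of the two sides at M06-2X/6-31G(d)//B3LYP-D3(BJ)/def2-SVP in the gas phase and a -43.5 kcal/mol reaction energy in electronic energy between the separate, relaxed molecules of the two sides at M06-2X/def2-TZVP//B3LYP-D3(BJ)/def2-SVP in the gas phase. Next comes a -47.8 kcal/mol reaction energy in electronic energy between the separate, relaxed molecules of the two sides at PBE0-D3(BJ)/def2-TZVP//B3LYP-D3(BJ)/def2-SVP in the gas phase. The remaining pair has a -46.4 kcal/mol reaction energy in electronic energy between the separate, relaxed molecules of the two sides at ωB97M-V/def2-TZVP//B3LYP-D3(BJ)/def2-SVP in the gas phase and a -44.6 kcal/mol reaction energy in electronic energy between the separate, relaxed molecules of the two sides at ωB97X-D/def2-TZVP//B3LYP-D3(BJ)/def2-SVP in the gas phase.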